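The bonds to be made and broken can be read off the drawn step: `c1ccc([C:4](=[O:6])[N-:5][N+:1]#[C:7]c2ccoc2)cc1>>c1ccc(-[c:4]2[o:6][c:7](-c3ccoc3)[n:1][n:5]2)cc1`. One bond forms, C7-O6, and no bond breaks. C4-O6 drops to a single bond, and N5-C4 rises to a double bond. C7-N1 is drawn triple on the left and stands in the ring on the right. The chain from O6 to C7 runs through C4, N5 and N1, and the new bond joins its two ends. In the reactant, N5 carries a negative formal charge and N1 a positive one; the product carries no formal charges. The phenyl ring stays on C4, and the furan ring stays on C7. The new ring of the product has five members. The step drawn here, read from left to right, is a ring closure of an N-acyl nitrile imine to a 1,3,4-oxadiazole.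

Several things are open. How high does the saddle point stand over the reactant? What happens to that figure when the geometries stay as they are and the energy comes from another method? What does a surrounding continuum do to it? And where does the step end?

The height needs a convention before it can be a number. What follows is electronic energy at ωB97M-V/def2-TZVP on geometries from B3LYP-D3(BJ)/def2-SVP in the gas phase wherever nothing else is named, with each barrier counted from the reactant at its lowest located minimum. For this ring closure, the climb to the saddle point comes out as a barrier in electronic energy above the reactant at its lowest located minimum at ωB97M-V/def2-TZVP//B3LYP-D3(BJ)/def2-SVP in the gas phase that comes to 4.5 kcal/mol.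

Now the same structures go through other methods, and the figures can stand side by side. On the geometries optimised at B3LYP-D3(BJ)/def2-SVP, the saddle point's and those of the minima on both sides, the barrier in electronic energy above the reactant at its lowest located minimum in the gas phase comes to 6.6 kcal/mol at B3LYP-D3(BJ)/def2-SVP, 5.9 kcal/mol at B3LYP-D3(BJ)/def2-TZVP, 7.5 kcal/mol at M06-2X/6-311+G(d,p), 7.0 kcal/mol at ωB97X-D/def2-SVP and 4.5 kcal/mol at ωB97M-V/def2-TZVP.

How far does each one stand from the level that made the geometries? Start with a change of basis alone: going from B3LYP-D3(BJ)/def2-SVP to B3LYP-D3(BJ)/def2-TZVP//B3LYP-D3(BJ)/def2-SVP, in electronic energy in the gas phase, moves the barrier, counted from the reactant at its lowest located minimum, by 0.7 kcal/mol, which counts as about the same. Another functional with another basis comes next, and going from B3LYP-D3(BJ)/def2-SVP to M06-2X/6-311+G(d,p)//B3LYP-D3(BJ)/def2-SVP, in electronic energy in the gas phase, moves the barrier, counted from the reactant at its lowest located minimum, by 0.9 kcal/mol, which counts as about the same. With the basis kept and the functional changed, going from B3LYP-D3(BJ)/def2-SVP to ωB97X-D/def2-SVP//B3LYP-D3(BJ)/def2-SVP, in electronic energy in the gas phase, moves the barrier, counted from the reactant at its lowest located minimum, by 0.4 kcal/mol, which counts as about the same.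

The continuum is the next question, and two models and two solvents answer it. For one solvent, going from the gas phase to a conductor-like polarizable continuum model of acetonitrile at B3LYP-D3(BJ)/def2-SVP, in electronic energy, moves the barrier, counted from the reactant at its lowest located minimum, by 0.6 kcal/mol, which counts as about the same. In that same solvent, going from the gas phase to the SMD (solvation model based on density) continuum model of acetonitrile at B3LYP-D3(BJ)/def2-SVP, in electronic energy, moves the barrier, counted from the reactant at its lowest located minimum, by 0.7 kcal/mol, which counts as about the same. For the other solvent, going from the gas phase to a conductor-like polarizable continuum model of toluene at B3LYP-D3(BJ)/def2-SVP, in electronic energy, moves the barrier, counted from the reactant at its lowest located minimum, by 0.3 kcal/mol, which counts as about the same. There as well, going from the gas phase to the SMD (solvation model based on density) continuum model of toluene at B3LYP-D3(BJ)/def2-SVP, in electronic energy, moves the barrier, counted from the reactant at its lowest located minimum, by 0.9 kcal/mol, which counts as about the same.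

That leaves the end of the path, where the ring is closed.

The step has a reaction energy in electronic energy between the minima at the two ends of the path at B3LYP-D3(BJ)/def2-SVP in the gas phase that comes to -32.5 kcal/mol.

It also has a reaction energy in electronic energy between the minima at the two ends of the path at ωB97M-V/def2-TZVP//B3LYP-D3(BJ)/def2-SVP in the gas phase that comes to -41.5 kcal/mol.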